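`C[C@@H:7]1[CH:4]=[C:9](c2ccccn2)[CH2:8][C:1](=O)[O:2]1`

A: A methyl group sits on C7, and C7 is also bonded to the ring oxygen O2. A pyridyl ring sits on C9, which carries the ring double bond to C4. Next to O2 stands the carbonyl carbon C1, and C1 is joined to the methylene carbon C8. The step as drawn is `C[C@@H:7]1[CH:4]=[C:9](c2ccccn2)[CH2:8][C:1](=O)[O:2]1>>C/[CH:7]=[CH:4]\[C:9](c1ccccn1)=[CH2:8].O=[C:1]=[O:2]`.

B: Count the ring for me, and say which bonds change.

A: The ring has six atoms. C8-C1 breaks and C7-O2 breaks. C8-C9 rises to a double bond, C4-C7 rises to a double bond and O2-C1 rises to a double bond, while C9-C4 drops to a single bond.

B: Where do the atoms end up?

A: C1, O2 and the carbonyl oxygen leave as `O=C=O`. The carbons C7, C4, C9 and C8 stay in one chain as the diene `[CH2:8]=[C:9](/[CH:4]=[CH:7]\C)c1ccccn1`, with the methyl group still on C7 and the pyridyl ring still on C9.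

A: As drawn, from left to right, this step is a retro-hetero-Diels-Alder loss of carbon dioxide from a 3,6-dihydro-2-pyranone to a diene.

B: What joins each of the two breaking bonds?

A: C7-O2 joins carbon to oxygen, and C8-C1 joins carbon to carbon.

B: Before any numbers, what would one expect from these structures about those two bonds?

A: The forecaster reasoned that C7-O2 would be the more polar and the weaker of the two. It reasoned that the methyl group on C7 would stabilise positive character at that carbon. C8-C1 should trail, because carbon dioxide would only come free once the oxygen had pulled away.

B: And the height of the climb?

A: The forecaster reasoned that the cost of two strong sigma bonds would set the barrier. It expected the cyclic transition state to pay back only part of that cost. It thought that the pyridyl ring and the methyl group would lower the barrier somewhat.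

B: How many stages, and where would the top sit?

A: The forecaster pictured one transition state with no intermediate. It concluded that the path would run in one stage. It judged that the transition state would be central.

B: Then let us walk the path. What conventions do the numbers carry?

A: What follows is electronic energy at B3LYP-D3(BJ)/def2-SVP in the gas phase wherever nothing else is named, with each barrier counted from the minimum at the reactant end of the path. The charges are IAO charges and the bond orders are of Wiberg's kind, in the IAO basis.

B: Start in the middle of the stretch. How do C8-C1 and C7-O2 look there, in length and in bond order?

A: 50% into the stretch of the path in which the bonds change, the electronic energy at B3LYP-D3(BJ)/def2-SVP in the gas phase stands at 41.8 kcal/mol above the minimum at the reactant end of the path; C8-C1 is 1.68 Å long (bond order 0.72), C7-O2 is 2.26 Å long (0.27).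

B: And the saddle point itself, where along the stretch does it stand?

A: The transition state lies at 54% of the stretch of the path in which the bonds change.

B: How high is it?

A: The climb comes out as a barrier in electronic energy above the minimum at the reactant end of the path at B3LYP-D3(BJ)/def2-SVP in the gas phase that comes to 42.0 kcal/mol. Right beside it stands a barrier in electronic energy above the minimum at the reactant end of the path at ωB97M-V/def2-TZVP//B3LYP-D3(BJ)/def2-SVP in the gas phase that comes to 48.1 kcal/mol. For the height, the blind forecast of 37.0 kcal/mol for the barrier in electronic energy above the minimum at the reactant end of the path at B3LYP-D3(BJ)/def2-SVP in the gas phase lies 5.0 kcal/mol under the calculated value.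

B: Do the two breaking bonds change together or one after the other?

A: Take each bond in turn. C7-O2 is half changed at 38% of the stretch of the path in which the bonds change. C8-C1 is half changed at 66% of that stretch. At the transition state, C8-C1 is less advanced than C7-O2. Turning to the sequence, the blind forecast that C7-O2 would change before C8-C1 along the path holds: along the path C8-C1 lags behind C7-O2.

B: What about the position of the saddle point judged by the bonds, and the number of stages?

A: The forecast that the transition state would be central holds: judged by how far the bond changes have come, the transition state is central. On the shape of the profile, the forecast that the path would run in one stage holds: the path runs in one stage.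

B: Now the close of the stretch. What remains of C8-C1 and C7-O2 there?

A: 99% into the stretch of the path in which the bonds change, the electronic energy at B3LYP-D3(BJ)/def2-SVP in the gas phase stands at 20.5 kcal/mol above the minimum at the reactant end of the path; C8-C1 is 2.33 Å long (bond order 0.09), C7-O2 is 2.63 Å long (0.01). The point at 99% of that stretch is not the path's end: its energy stands 16.3 kcal/mol above the minimum at the product end of the path. The calculation gives a 4.2 kcal/mol reaction energy in electronic energy between the minima at the two ends of the path at B3LYP-D3(BJ)/def2-SVP in the gas phase.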